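Bonds to make in `[CH2:8]=[S+:3][O-:9].O=C/[CH:7]=[CH:2]/c1ccco1>>O=C[C@H:7]1[CH2:8][S:3][O:9][C@@H:2]1c1ccco1`: C8-C7 and O9-C2. Nothing is drawn as broken outright. C8-S3 drops to a single bond, and C7-C2 drops to a single bond as well. S3-O9 is drawn single on both sides, with formal charges on S3 and O9 on the left only.

Reading the left side: C8 is a methylene end, double-bonded to S3, and S3, with its formal positive charge, carries O9, with its formal negative charge. The other partner is an alkene: C7 bears the formyl group, and C2 bears the furan ring, attached at a ring carbon next to the ring oxygen. On the right, C8 is bonded to C7 and O9 to C2, while S3 still links C8 and O9, so a five-membered ring closes through C7, C8, S3, O9 and C2. The formyl group stays on C7 and the furan ring on C2, both outside that ring. The two new bonds differ in kind: C8-C7 joins carbon to carbon, and O9-C2 joins oxygen to carbon.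

The step drawn here, read from left to right, is a 1,3-dipolar cycloaddition of a sulfine (a thiocarbonyl oxide) to an alkene.

The path in this calculation is the exo, s-trans one, with the formyl group as the reference group on the alkene.

Conventions for my later self: barriers are counted from the complex of the two partners; unless something else is named they are given in electronic energy, in the gas phase, at B3LYP-D3(BJ)/def2-SVP. Also, bond orders are Wiberg bond orders in the IAO basis.

Where does the transition state lie? The transition state comes at 40% of the stretch of the path in which the bonds change. Judged by how far the bond changes have come, the transition state is early. Look at C8-C7 and O9-C2 at that saddle point: at 40% of the stretch of the path in which the bonds change the electronic energy at B3LYP-D3(BJ)/def2-SVP in the gas phase is 17.1 kcal/mol above the complex of the two partners, with C8-C7 at 2.10 Å (bond order 0.45), O9-C2 at 2.32 Å (0.25).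

How high is that climb? The climb comes out as a barrier in electronic energy above the complex of the two partners at B3LYP-D3(BJ)/def2-SVP in the gas phase that comes to 17.1 kcal/mol. Beside it stands a barrier in electronic energy above the complex of the two partners at ωB97M-V/def2-TZVP//B3LYP-D3(BJ)/def2-SVP in the gas phase that comes to 25.1 kcal/mol.

Which of the two new bonds has come further at the transition state? At the transition state, O9-C2 is less advanced than C8-C7.

Do C8-C7 and O9-C2 change together or one after the other? Along the path C8-C7 changes before O9-C2. In numbers, C8-C7 is half changed at 43% of the stretch of the path in which the bonds change, and O9-C2 is half changed at 65% of that stretch. The path has a single stage.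

Beyond the saddle point, take C8-C7 and O9-C2 again: at 96% of the stretch of the path in which the bonds change the electronic energy at B3LYP-D3(BJ)/def2-SVP in the gas phase is 14.9 kcal/mol below the complex of the two partners, with C8-C7 at 1.57 Å (bond order 0.96), O9-C2 at 1.62 Å (0.83).

The point at 96% of that stretch is not the path's end: its energy stands 9.1 kcal/mol above the minimum at the product end of the path. The calculation gives a -24.0 kcal/mol reaction energy in electronic energy between the minima at the two ends of the path at B3LYP-D3(BJ)/def2-SVP in the gas phase. The def2-SVP basis is too small for the bonds of oxidised sulfur. This step's reaction energy is better taken from ωB97M-V/def2-TZVP, which on the same geometries gives -21.2 kcal/mol.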